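Student: How high is the barrier when the ethyl group of `C[CH2:2][N:9]1[CH2:5][C@H:8]1CO` moves from nitrogen to a ring carbon and the ring opens, and what does the saddle point look like?

Tutor: Let us begin with what the forecaster could see, and what it could not see. It had the two drawn structures, the list of bonds that change, and the method to be used. It had no energy, no length and no bond order from the calculation.

The structures themselves say this. The reactant is a ring of three atoms, N9, C5 and C8. N9 carries the ethyl group through C2, and C8 carries the hydroxymethyl group. In the product `C[CH2:2][CH2:5]/[N:9]=[CH:8]/CO` the ring is gone. The C2-N9 bond breaks, the C5-C8 bond breaks, and the C2-C5 bond forms. The N9-C8 bond rises to a double bond. The whole change reads `C[CH2:2][N:9]1[CH2:5][C@H:8]1CO>>C[CH2:2][CH2:5]/[N:9]=[CH:8]/CO`. The reacting atoms C2, C5, C8 and N9 form a ring of four atoms at the saddle point.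

Now the forecast. The forecaster pictured an alkyl shift across the bond from nitrogen to carbon, coupled to the opening of the ring. It reasoned that the migrating carbon would have to bridge N9 and C5 while the ring bond is stretching. In the forecaster's view none of the substituents would help such an arrangement. The forecaster thought that opening the small ring should take something off the cost. It still expected the saddle point to carry two partly broken bonds and one partly formed bond, and it expected a barrier above what pericyclic reactions usually need. For the geometry, it expected C2 to sit roughly between N9 and C5, with the old bond to nitrogen partly stretched and with the new bond to C5 expected to be still long. The forecaster assumed that the ring bond would have to be largely broken before the imine could form. It therefore expected a saddle point balanced between the two ends of the path.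

Let us turn to the calculation, geometry before energy. For the migrating carbon, the optimised saddle point has C2-C5 measuring 1.90 Å at the transition state. On this new bond, the forecast of 2.20 Å for C2-C5 was 0.30 Å too long. The bond that C2 gives up starts from C2-N9 measuring 1.46 Å at the reactant end of the path, and the saddle point shows C2-N9 measuring 1.93 Å at the transition state. The forecast of 2.05 Å for C2-N9 was 0.12 Å too long, which counts as a hit. The ring bond is the third to look at, with C5-C8 measuring 1.49 Å at the reactant end of the path and C5-C8 measuring 1.49 Å at the transition state.

Lengths say only so much, and bond orders say how far each bond has come. A word on terms: by bond order is meant the Wiberg bond order in the IAO basis, by charge the IAO charge, at B3LYP-D3(BJ)/def2-SVP. For the two bonds of the migrating carbon, C2-N9 stands at 60% of its change in bond order at the transition state, and C2-C5 stands at 50% of its change in bond order. For the ring bond, C5-C8 stands at 6% of its change in bond order. By both length and bond order, this bond is less broken at the saddle point than the forecaster expected. The bond to the future imine carbon shows an N9-C8 bond order of 1.08. Over the whole set, on average the three forming and breaking bonds stand at 39% of their change in bond order. Regarding where the saddle point lies on the path, the blind forecast that the transition state would be central does not hold: the saddle point is early.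

The sequence beyond the saddle point is the next question. There, along the path C5-C8 lags behind C2-N9, and along the path C5-C8 lags behind C2-C5. Even so, along the path the bonds change in one stage.

That leaves the energies, and a convention comes with them: the level is ωB97M-V/def2-TZVP//B3LYP-D3(BJ)/def2-SVP in the gas phase and the energies are given in electronic energy, unless something else is named; a barrier is counted from the minimum at the reactant end of the path. Between the two ends, the calculation gives a reaction energy in electronic energy between the minima at the two ends of the path at ωB97M-V/def2-TZVP//B3LYP-D3(BJ)/def2-SVP in the gas phase that comes to -14.3 kcal/mol. The climb to the saddle point comes out as a barrier of 89.7 kcal/mol in electronic energy above the minimum at the reactant end of the path at ωB97M-V/def2-TZVP//B3LYP-D3(BJ)/def2-SVP in the gas phase. Set against this value, the blind forecast of 58.0 kcal/mol for the barrier in electronic energy above the minimum at the reactant end of the path at ωB97M-V/def2-TZVP//B3LYP-D3(BJ)/def2-SVP in the gas phase was 31.7 kcal/mol too low.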